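In `[CH:5]#[N+:8][S-:9].c1ccc([C:2](c2ncco2)=[O:6])cc1>>c1ccc([C@@:2]2(c3ncco3)[CH:5]=[N:8][S:9][O:6]2)cc1` the bonds to make are C5-C2 and S9-O6, and no bond has to be broken outright. As drawn, from left to right, this step is a 1,3-dipolar cycloaddition of a nitrile sulfide to a carbonyl group. This way round is one of two ways in which these two partners could add; calculation alone does not settle which way such partners take in an experiment. The left-hand partner is a chain of three heavy atoms, with a triple bond from C5 to N8 and a single bond from N8 to S9. C5 carries one hydrogen as its sole substituent. The drawing places a formal plus charge on N8 and a formal minus charge on S9. The right-hand partner is a ketone: C2 is double-bonded to O6 and carries two rings. One is a plain phenyl ring. The other is an oxazole, a five-membered ring holding one nitrogen and one oxygen, joined to C2 through the ring carbon that lies between those two heteroatoms. As a synthetic chemist, I read the rest of the change from the two multiple bonds. C2-O6 drops to a single bond. C5-N8 is triple on the left of the arrow and double on the right, and both formal charges are gone from the drawing. What is new in the product is a five-membered ring of C2, C5, N8, S9 and O6. C2 is now a stereocentre bearing O6, C5, the phenyl ring and the oxazole. C5 now bears its hydrogen, C2 and the double bond to N8. S9 now links N8 to O6, and O6 links S9 to C2. B3LYP-D3(BJ)/def2-SVP for energies, geometries and harmonic frequencies alike, ideal gases at 298.15 K and 1 atm each; in this class two molecules meet at the saddle point, and barriers count from the separated molecules. To the electronic barrier are added the changes in zero-point energy and thermal enthalpy and the entropy term, which is minus the temperature times the change in entropy. This step's correction, +12.5 kcal/mol, is the barrier in free energy, 26.4 kcal/mol, less the electronic barrier, 13.9 kcal/mol. Two molecules become one unit at the saddle point, so free motion turns into vibration: the entropy term alone comes to +12.3 kcal/mol. With 52 of the class's steps counted the median correction is +13.8 kcal/mol; four in five range from +12.3 kcal/mol to +15.1 kcal/mol; the step told here lies inside that range. Once 13.8 kcal/mol was added, the electronic barrier came within the margin, 1.5 kcal/mol, of the barrier in free energy in at least four of five counted steps; estimate a further step likewise. This step's own sum, 27.7 kcal/mol, misses the computed 26.4 kcal/mol by 1.3 kcal/mol: inside the margin.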